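`CC1(C)CCC[C@]2(C)[C@@H]1CC=C(C=O)[C@@H]2[CH:9]=[O:7].O=C([C@@H]1CCC[N:3]1[C:5]1=[CH:6]CCCC1)[OH:10]`

The bonds to watch are C9-C6, O7-H10 and H10-O10, with their heavy atoms all labelled in the drawn step: `CC1(C)CCC[C@]2(C)[C@@H]1CC=C(C=O)[C@@H]2[CH:9]=[O:7].O=C([C@@H]1CCC[N:3]1[C:5]1=[CH:6]CCCC1)[OH:10]>>CC1(C)CCC[C@]2(C)[C@@H]1CC=C(C=O)[C@@H]2[C@@H:9]([OH:7])[C@H:6]1CCCC/[C:5]1=[N+:3]1\CCC[C@H]1C(=O)[O-:10]`. C9-C6 and O7-H10 form, and H10-O10 breaks. The drawing shows an addition of a proline enamine to an aldehyde.

Now the atoms. C9 is the carbon of one aldehyde group and O7 is its oxygen. The ring carbon bearing that group lies between a quaternary carbon with a methyl group and the alkene carbon that holds the second aldehyde group. C6 is the ring CH end of the enamine double bond, and C5, its other end, carries N3, the proline nitrogen. H10 is the acid hydrogen, sitting on O10 of the same molecule.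

The drawing of the product asks for three more changes: C5-C6 turns into a single bond, N3-C5 becomes double, and C9-O7 drops to a single bond. N3 then carries a positive charge and O10 a negative one.

How close are C9 and C6 in the transition structure? Is H10 there nearer to O10 or to O7? And how far has each bond changed? In what follows, GFN2-xTB supplied the bond orders, of Wiberg's kind.

The transition state has 2.03 Å for C9-C6 and 1.45 Å for O7-H10 and 1.04 Å for H10-O10 at the saddle. For scale, the calculation shows H10-O10 measuring 0.98 Å at the start of the path. On the other side stand C9-C6 at 1.57 Å in the path's last minimum and O7-H10 at 1.00 Å at the end of the path.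

The bond orders at the saddle point give C9-C6 with a bond order of 0.40 in the transition structure, O7-H10 with a bond order of 0.17 and H10-O10 with a bond order of 0.66. What about the three bonds that only change their order? The same structure has C5-C6 with a bond order of 1.35, N3-C5 with a bond order of 1.37 and C9-O7 with a bond order of 1.45.

Next, the energies. A neural network potential named OrbMol v2 provided the energies and geometries. Gas-phase free energy (low modes after Grimme, 1 atm and 298 K) is meant, measured from the partners' complex, save where noted.

How high is the step? The calculation arrives at a barrier that comes to 18.6 kcal/mol. And where does it stop? The step closes with a 5.0 kcal/mol reaction energy between the two end minima. The barrier comes from one initial conformer. The potential aims to copy ωB97M-V in def2-TZVPD. The energy of the saddle point was lowered by three tenths of a kcal/mol, a shift fitted to DFT on steps of this kind.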